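`C1C[C:5](=[CH2:8])[C:4]1=[CH2:3].c1coc([C:1](c2ccco2)=[S:7])c1`

Which bonds have to be made and broken among C3, C1, C8 and S7 in `C1C[C:5](=[CH2:8])[C:4]1=[CH2:3].c1coc([C:1](c2ccco2)=[S:7])c1>>c1coc([C:1]2(c3ccco3)[CH2:3][C:4]3=[C:5](CC3)[CH2:8][S:7]2)c1`?

The step drawn here, read from left to right, is a hetero-Diels-Alder reaction of a diene with a thiocarbonyl compound.

C3-C1 and C8-S7 are the new bonds on the product side. Two bonds form, and no atom leaves its partner.

What are the two molecules on the left? The diene `[CH2:3]=[C:4]1CC[C:5]1=[CH2:8]` is a four-membered carbon ring in which two neighbouring ring carbons each carry an exocyclic methylene. C4 bears the methylene C3, C5 bears the methylene C8, and C4 and C5 are bonded to each other. The thiocarbonyl compound `[S:7]=[C:1](c1ccco1)c1ccco1` has a central carbon, C1, double-bonded to the sulfur S7. C1 also carries two furan rings, each attached through the ring carbon next to its oxygen.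

What is gone on the product side? Three drawn double bonds are gone: C3-C4 drops to a single bond, C5-C8 drops to a single bond, and C1-S7 drops to a single bond. C4-C5 rises to a double bond.

What does the product look like? The molecule `c1coc([C:1]2(c3ccco3)[CH2:3][C:4]3=[C:5](CC3)[CH2:8][S:7]2)c1` holds a new six-membered ring of five carbons and one sulfur, fused to the four-membered carbon ring along the ring double bond. Its atoms run C1, C3, C4, C5, C8, S7 and back to C1.

What sits at the reacting atoms? Each of the diene's ends, C3 and C8, is a methylene with two hydrogens and nothing further. C1 keeps both furan rings, and S7 bears no substituent.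

By reaction energy is meant the difference between the separate, relaxed molecules of the two sides; the comparison is of electronic energies in the gas phase; the two levels differ in how the energy is computed, not in the structures: the geometries are those of B3LYP-D3(BJ)/def2-SVP.

At M06-2X/def2-TZVP this step's reaction energy is -32.8 kcal/mol; at ωB97M-V/def2-TZVP it is -36.3 kcal/mol: the reaction energy shifts by -3.5 kcal/mol.

In this class, with 160 steps counted, the shift has its median at -2.8 kcal/mol; -4.3 kcal/mol to -1.4 kcal/mol holds eight of ten; this step is among those counted and lies inside that span.

Given a further step of the class, the estimate of the reaction energy at ωB97M-V/def2-TZVP is the value at M06-2X/def2-TZVP less 2.8 kcal/mol, give or take 1.5 kcal/mol, that span's farthest reach from its median; it is the shift's spread that the margin measures: how near either level comes to the true value is another matter; 1.5 kcal/mol of margin on a median of 2.8 kcal/mol is more than half: what carries to a further step is the direction of the shift more than its size.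

Applied to this step, the rule turns -32.8 kcal/mol into -35.6 kcal/mol (less 2.8 kcal/mol), against -36.3 kcal/mol at ωB97M-V/def2-TZVP, 0.7 kcal/mol away, inside the margin; if the 2.8 kcal/mol is left out, the gap comes to 3.5 kcal/mol.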